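Which bonds have to be made and broken in `O=C1CC[N+:4](=[CH2:1])[N-:2]1.CC/[CH:3]=[N:7]/C>>CC[C@@H:3]1[CH2:1][N:4]2CCC(=O)[N:2]2[N:7]1C`? C1-C3 forms, and N2-N7 forms. C1-N4 drops to a single bond, and C3-N7 drops to a single bond. Every pair of atoms bonded on the left stays bonded on the right, as drawn. On the left, N4 carries the formal positive charge and N2 the formal negative one; on the right, both are neutral. C3 keeps its ethyl group and N7 its methyl group. In the product, a new five-membered ring runs through C1, C3, N7, N2 and N4. The step drawn here, read from left to right, is a 1,3-dipolar cycloaddition of an azomethine imine to an imine. This way round is one of two ways in which these two partners could add; calculation alone does not settle which way such partners take in an experiment.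

Before any barrier can be quoted, one has to know where the structures came from. The saddle point, of exo shape, and the minima on both sides were optimised at B3LYP-D3(BJ)/def2-SVP; every other level here is a single point on those geometries. What does that leave open? How far does the barrier differ from level to level, and how far does the reaction energy? Unless the sentence names something else, read every energy as electronic energy at B3LYP-D3(BJ)/def2-SVP in the gas phase and every barrier as measured from the separated molecules.

What does the barrier do when the basis set alone is exchanged? Set against B3LYP-D3(BJ)/def2-SVP, B3LYP-D3(BJ)/def2-TZVP//B3LYP-D3(BJ)/def2-SVP raises the barrier, counted from the separated molecules, by 4.8 kcal/mol; both barriers are in electronic energy in the gas phase. What, then, of a level that changes both the functional and the basis set? Set against B3LYP-D3(BJ)/def2-SVP, PBE0-D3(BJ)/def2-TZVP//B3LYP-D3(BJ)/def2-SVP raises the barrier, counted from the separated molecules, by 2.1 kcal/mol; both barriers are in electronic energy in the gas phase. Is that shift any guide to the next level? Each level has to be put to the test on its own. Set against B3LYP-D3(BJ)/def2-SVP, ωB97M-V/def2-TZVP//B3LYP-D3(BJ)/def2-SVP raises the barrier, counted from the separated molecules, by 6.1 kcal/mol; both barriers are in electronic energy in the gas phase. One level remains to be checked. Set against B3LYP-D3(BJ)/def2-SVP, ωB97X-D/def2-TZVP//B3LYP-D3(BJ)/def2-SVP raises the barrier, counted from the separated molecules, by 5.9 kcal/mol; both barriers are in electronic energy in the gas phase. A shift leaves open where the barrier stands. What are the barriers themselves? In the calculation, the barrier in electronic energy above the separated molecules in the gas phase, always with the saddle point and the minima on both sides as optimised at B3LYP-D3(BJ)/def2-SVP, comes to 18.4 kcal/mol at B3LYP-D3(BJ)/def2-SVP, 23.2 kcal/mol at B3LYP-D3(BJ)/def2-TZVP, 20.5 kcal/mol at PBE0-D3(BJ)/def2-TZVP, 24.5 kcal/mol at ωB97M-V/def2-TZVP and 24.3 kcal/mol at ωB97X-D/def2-TZVP.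

The end points need the same scrutiny: how far apart in energy do the two sides lie? The calculation returns a reaction energy that comes to -14.0 kcal/mol between the separate, relaxed molecules of the two sides, in electronic energy at B3LYP-D3(BJ)/def2-SVP in the gas phase. Next comes a reaction energy that comes to -4.7 kcal/mol between the separate, relaxed molecules of the two sides, in electronic energy at B3LYP-D3(BJ)/def2-TZVP//B3LYP-D3(BJ)/def2-SVP in the gas phase. Behind it stands a reaction energy that comes to -14.7 kcal/mol between the separate, relaxed molecules of the two sides, in electronic energy at PBE0-D3(BJ)/def2-TZVP//B3LYP-D3(BJ)/def2-SVP in the gas phase. Then come a reaction energy that comes to -15.5 kcal/mol between the separate, relaxed molecules of the two sides, in electronic energy at ωB97M-V/def2-TZVP//B3LYP-D3(BJ)/def2-SVP in the gas phase and a reaction energy that comes to -14.2 kcal/mol between the separate, relaxed molecules of the two sides, in electronic energy at ωB97X-D/def2-TZVP//B3LYP-D3(BJ)/def2-SVP in the gas phase.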